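`CS[C:1]([O:6][CH2:9][C:3](C1CC1)=[CH2:2])=[S:7]>>CS[C:1](=[O:6])[S:7][CH2:2][C:3](C1CC1)=[CH2:9]`

`COC[C:3](=[CH2:2])[CH2:9][O:6][C:1](SC)=[S:7]>>COC[C:3]([CH2:2][S:7][C:1](SC)=[O:6])=[CH2:9]`

Read from left to right, both reactions drawn here are of one class: each is a [3,3] rearrangement of an O-allylic thiono compound to the S-allylic thiolo compound, drawn as one step.

The cyclopropyl member and the methoxymethyl member share one reacting framework. In each reactant, the carbon C1 carries a methylthio group, a double bond to S7 and a single bond to O6; O6 leads through the methylene carbon C9 to C3, and C3 has a double bond to the terminal methylene carbon C2. In both members these six atoms make up the reacting ring. The new bond S7-C2 forms and O6-C9 breaks. C1-O6 rises to a double bond and S7-C1 drops to a single bond, while C9-C3 rises to a double bond and C3-C2 drops to a single bond. The one group that differs stands on C3, the central carbon of the allylic unit, directly next to C2 and C9, the two carbons at which a bond forms or breaks. In the cyclopropyl member that group is a ring of three carbons, joined to C3 through one of them. In the methoxymethyl member it is a methylene carbon bearing a methoxy group. Each product has C1 as a carbonyl carbon, holding O6, the methylthio group and S7; S7 is bonded to C2, C3 has its double bond to C9, and the varied group remains on C3 as drawn.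

Gaps of 1.0 kcal/mol or less are left uncalled; for either member a barrier is the height above the reactant at its lowest located minimum; every barrier below is an electronic energy in the gas phase; no structure is optimised anew for either level: the geometries are those of B3LYP-D3(BJ)/def2-SVP.

The cyclopropyl member's barrier stands at 27.7 kcal/mol and the methoxymethyl member's at 26.6 kcal/mol at B3LYP/def2-SVP: the two lie 1.1 kcal/mol apart, and the methoxymethyl member has the lower barrier.

The barriers at B3LYP-D3(BJ)/def2-SVP are 23.8 kcal/mol for the cyclopropyl member and 26.2 kcal/mol for the methoxymethyl member; the cyclopropyl member's is the lower by 2.4 kcal/mol.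

With the change of level the cyclopropyl member's barrier moves by -3.9 kcal/mol and the methoxymethyl member's by -0.4 kcal/mol; taken as the methoxymethyl member's barrier less the cyclopropyl member's, the gap is -1.1 kcal/mol at B3LYP/def2-SVP and +2.4 kcal/mol at B3LYP-D3(BJ)/def2-SVP, a move of 3.5 kcal/mol.

Among 155 counted pairs that 135 reactions of the class form, by size, the median move is 2.6 kcal/mol for a barrier and 0.8 kcal/mol for a gap, and eight gaps of ten move by 1.6 kcal/mol or less; of the 87 pairs whose gap is called at B3LYP/def2-SVP, the order at B3LYP-D3(BJ)/def2-SVP is the same in 59, the reverse in 3 and too close to call in 25; this pair is one of those counted.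

For a further pair of this class, the estimate of the gap at B3LYP-D3(BJ)/def2-SVP is the gap at B3LYP/def2-SVP, to within 1.6 kcal/mol in eight cases of ten; a barrier by itself moves by 2.6 kcal/mol in the median, at least twice as far as a gap (0.8 kcal/mol); the 1.6 kcal/mol comes from the spread of the gaps' moves and says nothing of the error of either level.

For this pair the gap's move is 3.5 kcal/mol: beyond the 1.6 kcal/mol that covers eight cases of ten; the methoxymethyl member has the lower barrier at B3LYP/def2-SVP and the cyclopropyl member at B3LYP-D3(BJ)/def2-SVP: the order turns.

How often such an estimate holds was counted on some computed cases of the class; for further cases it may hold less often.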